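`CCC[C:9](CCC)=[C:2]=O.[CH:1]#[CH:3]>>CCC[C:9]1(CCC)[C:2](=O)[CH:1]=[CH:3]1`

`COC[C:9](COC)=[C:2]=O.[CH:1]#[CH:3]>>COC[C:9]1(COC)[C:2](=O)[CH:1]=[CH:3]1`

The two reactions drawn here belong to one class: read from left to right, each is a [2+2] cycloaddition of a ketene with an alkyne to a cyclobutenone.

The alkyne partner is the same in both reactions: acetylene, with C1 and C3 joined by a triple bond and each carrying one hydrogen. The ketene has the same core in both as well: C2 carries the oxygen and is double-bonded to C9, and C9 carries two identical side chains. Two new bonds form, C9-C3 and C2-C1. No bond breaks outright as drawn. C9-C2 drops to a single bond, and C1-C3 drops to a double bond. The carbon-oxygen double bond on C2 stays as drawn.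

The one thing changed is the side chain on C9. The propyl member carries two propyl groups there, and the methoxymethyl member carries two methoxymethyl groups. Each chain is attached through a methylene carbon and runs three heavy atoms long. Its middle atom is a carbon in the propyl member and an oxygen in the methoxymethyl member. The change stands directly on C9, an atom that takes on a new bond, and that oxygen lies two bonds away from C9.

Each product is a four-membered ring holding a ketone and a double bond. The ring runs C9, C2, C1, C3: C2 carries the oxygen, C1 and C3 share the double bond, and C9 holds the two side chains.

A gap is called only where it is larger than 1.0 kcal/mol; the two barriers have the same kind of zero: the separated molecules; each structure is the one optimised in the gas phase, with the solvent model added by a single-point calculation; electronic energy and the level B3LYP-D3(BJ)/def2-SVP apply to every barrier here.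

For the propyl member the barrier in the gas phase is 25.9 kcal/mol, for the methoxymethyl member it is 27.9 kcal/mol; between the two lies a gap of 2.0 kcal/mol, the propyl member being the lower.

In a conductor-like polarizable continuum model of toluene, the propyl member has a barrier of 25.0 kcal/mol and the methoxymethyl member one of 26.9 kcal/mol, a gap of 1.9 kcal/mol with the propyl member as the lower.

Between the gas phase and the conductor-like model of toluene the two barriers move by -0.9 kcal/mol (the propyl member) and -1.0 kcal/mol (the methoxymethyl member); with its sign, as the methoxymethyl member's barrier less the propyl member's, the gap reads +2.0 kcal/mol and then +1.9 kcal/mol: a move of 0.1 kcal/mol.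

Taking the counted pairs of the class together, 60 pairs of 53 reactions, the sizes of the moves have these medians: 0.9 kcal/mol for a barrier, 0.3 kcal/mol for a gap; for eight of ten gaps the move is 0.8 kcal/mol or less; the order that is called in the gas phase, in 50 pairs, stands in the conductor-like model of toluene in 49, is turned round in none and is too close to call in 1; the count takes in this pair too.

If a further pair of this class is in question, take the gap in the gas phase as the estimate of the gap in the conductor-like model of toluene, usually to within 0.8 kcal/mol; against a gap's 0.3 kcal/mol, a barrier's own median move is 0.9 kcal/mol: twice as much or more; these numbers leave aside how near the continuum model comes to the truth.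

With 0.1 kcal/mol, the move of this pair's gap lies within the allowance of 0.8 kcal/mol; and the order stands: the lower barrier is the propyl member's in the gas phase and in the conductor-like model of toluene.

How often such an estimate holds was counted on some computed cases of the class; for further cases it may hold less often.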